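The ethyl member: `CC[C:8](=[O:2])/[CH:6]=[CH:5]\[O:4][C:1](C)=O>>CC/[C:8]([O:2][C:1](C)=O)=[CH:6]/[CH:5]=[O:4]`. The 4-pyridyl member: `C[C:1](=O)[O:4]/[CH:5]=[CH:6]\[C:8](c1ccncc1)=[O:2]>>C[C:1](=O)[O:2]/[C:8](c1ccncc1)=[CH:6]\[CH:5]=[O:4]`.

Read from left to right, both reactions drawn here are of one class: each is a 1,5-shift of an acyl group between the two oxygens of an enol ester of a 1,3-dicarbonyl compound.

Both reactions share one reacting skeleton: the chain O2, C8, C6, C5, O4, with an acetyl group, whose carbonyl carbon is C1, attached to O4. In each reactant, C8 is a ketone carbon doubly bonded to O2, C6 and C5 are joined by a double bond, and C5 carries the ester oxygen O4. In both reactions the O2-C1 bond forms and the O4-C1 bond breaks, which hands the acetyl group from one oxygen to the other. C8-C6 rises to a double bond, C5-O4 rises to a double bond, O2-C8 drops to a single bond and C6-C5 drops to a single bond. The one group that is changed stands on C8: the ethyl member has an ethyl group there, joined through its methylene carbon, and the 4-pyridyl member has a six-membered pyridine ring, joined through the ring carbon opposite the nitrogen. C8 is bonded directly to O2, the atom that takes up the acetyl group, and the bond from C8 to the changed group neither forms nor breaks. Each product is an aldehyde at C5, with O4 as its carbonyl oxygen, and an enol ester at C8, where O2 bears the acetyl group.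

Gaps of 1.0 kcal/mol or less are left uncalled; the zero of both barriers is the reactant at its lowest located minimum; electronic energy and the gas phase hold for every barrier here; each structure is the one optimised at B3LYP-D3(BJ)/def2-SVP, whatever the level of its energy.

The ethyl member's barrier stands at 20.5 kcal/mol and the 4-pyridyl member's at 18.6 kcal/mol at M06-2X/def2-TZVP; the 4-pyridyl member's is the lower by 1.9 kcal/mol.

At ωB97M-V/def2-TZVP, the ethyl member has a barrier of 17.8 kcal/mol and the 4-pyridyl member one of 16.4 kcal/mol: the 4-pyridyl member has the lower one, by 1.4 kcal/mol.

From M06-2X/def2-TZVP to ωB97M-V/def2-TZVP the ethyl member's barrier moves by -2.7 kcal/mol and the 4-pyridyl member's by -2.2 kcal/mol; the gap between the two, counted as the 4-pyridyl member's barrier less the ethyl member's, changes from -1.9 kcal/mol to -1.4 kcal/mol, by 0.5 kcal/mol.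

For the 311 pairs counted in this class, which 235 reactions make up, barriers move by 2.3 kcal/mol in the median, gaps by 0.2 kcal/mol, each taken without its sign; in eight of ten pairs the gap moves by 0.4 kcal/mol at most; 170 of the pairs have a gap that is called at M06-2X/def2-TZVP: at ωB97M-V/def2-TZVP the order is kept in 158 of these, turned round in none and too close to call in 12; the count holds this pair too.

Turning to a further pair of the class, the gap at M06-2X/def2-TZVP stands for the gap at ωB97M-V/def2-TZVP, give or take 0.4 kcal/mol in eight cases of ten; a single barrier is another matter: its median move, 2.3 kcal/mol, is at least twice the gap's, 0.2 kcal/mol; these numbers leave aside how near either level comes to the truth.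

For this pair the gap's move is 0.5 kcal/mol: beyond the 0.4 kcal/mol of eight in ten; the 4-pyridyl member has the lower barrier at M06-2X/def2-TZVP and at ωB97M-V/def2-TZVP alike: the order holds.

How often such an estimate holds was counted on some computed cases of the class; for further cases it may hold less often.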